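`Fc1c(F)c(F)c([C@@H:2]2[CH:5]=[CH:3][S:7]2)c(F)c1F`

In this case the group of interest stands directly on a reacting atom: a pentafluorophenyl group sits on C2, a ring carbon that also bears one hydrogen and is bonded to both S7 and C5. The ring as drawn has four members, C2, C5, C3 and S7, with a double bond between C5 and C3. The reaction is drawn as `Fc1c(F)c(F)c([C@@H:2]2[CH:5]=[CH:3][S:7]2)c(F)c1F>>Fc1c(F)c(F)c(/[CH:2]=[CH:5]/[CH:3]=[S:7])c(F)c1F`. The step drawn here, read from left to right, is a four-electron ring opening of a 2H-thiete. Reading across the arrow, S7-C2 breaks, C5-C2 rises to a double bond, S7-C3 rises to a double bond, and C3-C5 drops to a single bond.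

The saddle point and the minima on both sides were optimised at B3LYP-D3(BJ)/def2-SVP in the gas phase, and every other level discussed here is a single point on those structures. Two questions remain open. How far does the barrier of this one step differ from level to level? And what does each level give for the step as a whole?

Unless something else is named, barriers are counted from the reactant at its lowest located minimum and given in electronic energy, in the gas phase, at B3LYP-D3(BJ)/def2-SVP. The dispersion term comes up for discussion at the outset: at B3LYP-D3(BJ)/def2-SVP, in electronic energy, the D3(BJ) dispersion term moves the barrier, counted from the reactant at its lowest located minimum, by 0.7 kcal/mol: the two values count as about the same. A change of basis set comes next: going from B3LYP-D3(BJ)/def2-SVP to B3LYP-D3(BJ)/6-31G(d)//B3LYP-D3(BJ)/def2-SVP, in electronic energy in the gas phase, moves the barrier, counted from the reactant at its lowest located minimum, by 1.0 kcal/mol: the two values count as about the same. With the same basis set and the dispersion term removed, going from B3LYP-D3(BJ)/def2-SVP to B3LYP/6-31G(d)//B3LYP-D3(BJ)/def2-SVP, in electronic energy in the gas phase, lowers the barrier, counted from the reactant at its lowest located minimum, by 1.7 kcal/mol. Two further levels each bring another functional and another basis set. For the first of them, going from B3LYP-D3(BJ)/def2-SVP to M06-2X/6-311+G(d,p)//B3LYP-D3(BJ)/def2-SVP, in electronic energy in the gas phase, raises the barrier, counted from the reactant at its lowest located minimum, by 6.4 kcal/mol. For the second, going from B3LYP-D3(BJ)/def2-SVP to ωB97M-V/def2-TZVP//B3LYP-D3(BJ)/def2-SVP, in electronic energy in the gas phase, raises the barrier, counted from the reactant at its lowest located minimum, by 7.6 kcal/mol.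

The barriers themselves can now be set out in the same sequence. The level of the geometry gives a 15.9 kcal/mol barrier above the reactant at its lowest located minimum, in electronic energy at B3LYP-D3(BJ)/def2-SVP in the gas phase. Beside it stands a 15.2 kcal/mol barrier above the reactant at its lowest located minimum, in electronic energy at B3LYP/def2-SVP//B3LYP-D3(BJ)/def2-SVP in the gas phase. The change of basis set brings a 14.9 kcal/mol barrier above the reactant at its lowest located minimum, in electronic energy at B3LYP-D3(BJ)/6-31G(d)//B3LYP-D3(BJ)/def2-SVP in the gas phase. Its counterpart lacking the dispersion term has a 14.2 kcal/mol barrier above the reactant at its lowest located minimum, in electronic energy at B3LYP/6-31G(d)//B3LYP-D3(BJ)/def2-SVP in the gas phase. The step then carries a 22.3 kcal/mol barrier above the reactant at its lowest located minimum, in electronic energy at M06-2X/6-311+G(d,p)//B3LYP-D3(BJ)/def2-SVP in the gas phase. The sequence closes with a 23.5 kcal/mol barrier above the reactant at its lowest located minimum, in electronic energy at ωB97M-V/def2-TZVP//B3LYP-D3(BJ)/def2-SVP in the gas phase.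

What of the whole step, from the four-membered ring to the open chain? The level of the geometry gives a reaction energy of -14.3 kcal/mol between the reactant and the product, each at its lowest located minimum, in electronic energy at B3LYP-D3(BJ)/def2-SVP in the gas phase. Beside it stands a reaction energy of -16.1 kcal/mol between the reactant and the product, each at its lowest located minimum, in electronic energy at B3LYP/def2-SVP//B3LYP-D3(BJ)/def2-SVP in the gas phase. The change of basis set brings a reaction energy of -15.4 kcal/mol between the reactant and the product, each at its lowest located minimum, in electronic energy at B3LYP-D3(BJ)/6-31G(d)//B3LYP-D3(BJ)/def2-SVP in the gas phase. Its counterpart lacking the dispersion term has a reaction energy of -17.2 kcal/mol between the reactant and the product, each at its lowest located minimum, in electronic energy at B3LYP/6-31G(d)//B3LYP-D3(BJ)/def2-SVP in the gas phase. The step then carries a reaction energy of -8.9 kcal/mol between the reactant and the product, each at its lowest located minimum, in electronic energy at M06-2X/6-311+G(d,p)//B3LYP-D3(BJ)/def2-SVP in the gas phase. The sequence closes with a reaction energy of -6.5 kcal/mol between the reactant and the product, each at its lowest located minimum, in electronic energy at ωB97M-V/def2-TZVP//B3LYP-D3(BJ)/def2-SVP in the gas phase.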